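We begin with what is drawn on the board. The fluoro member is `F/[CH:7]=[CH:3]/[CH:1]=[CH2:4].Brc1ccc(C[CH:2]=[O:9])cc1>>F[C@H:7]1[CH:3]=[CH:1][CH2:4][C@H:2](Cc2ccc(Br)cc2)[O:9]1`, and the hydrogen member is `[CH2:4]=[CH:1][CH:3]=[CH2:7].Brc1ccc(C[CH:2]=[O:9])cc1>>Brc1ccc(C[C@H:2]2[CH2:4][CH:1]=[CH:3][CH2:7][O:9]2)cc1`. In each, the aldehyde carbon C2 meets C4 at one end of the diene and the aldehyde oxygen O9 meets C7 at the other end, so two bonds form, C4-C2 and C7-O9. C1-C3 rises to a double bond, while C4-C1, C3-C7 and C2-O9 each drop to a single bond. The product is a ring of six atoms.

The one change sits on C7: a fluorine in the fluoro member, a hydrogen in the hydrogen member. C7 is itself an atom that takes a new bond. C4, at the other end of the diene, carries two hydrogens in both members.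

What does a group on that atom do to the barrier? What happens to the new bond at C7, and to its partner at C4? Where does each step end?

For the energies, unless something else is named, barriers are counted from the separated molecules and given in electronic energy, in the gas phase, at ωB97M-V/def2-TZVP//B3LYP-D3(BJ)/def2-SVP. The calculation shows that from the hydrogen member to the fluoro member the barrier in electronic energy above the separated molecules at ωB97M-V/def2-TZVP//B3LYP-D3(BJ)/def2-SVP in the gas phase goes down by 3.9 kcal/mol, from 24.4 kcal/mol to 20.5 kcal/mol.

Now we look at each transition state, where the reacting atoms form a ring of six atoms, in an exo shape. For the progress of the bonds, the bond orders are of Wiberg's kind, in the IAO basis, at B3LYP-D3(BJ)/def2-SVP. We ask about C7-O9, the bond on the changed atom, and then about its partner C4-C2. How long is each, and how far has each come? In the optimised structures, the two members are about the same in the C4-C2 distance, the C7-O9 distance and the mean share of their change in bond order that the two forming bonds have made, all at the transition state. Which of the two has come further in the fluoro member? Here C4-C2 is further along than C7-O9 at the transition state of the fluoro member.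

How evenly do the bonds change in the two members? On this question, the synchronicity at the transition state of the hydrogen member, 0.86, is larger than that at the transition state of the fluoro member, 0.79.

We turn to where the step ends. Between the two sides, the reaction energy in electronic energy between the separate, relaxed molecules of the two sides at ωB97M-V/def2-TZVP//B3LYP-D3(BJ)/def2-SVP in the gas phase for the fluoro member, -38.1 kcal/mol, is lower than that for the hydrogen member, -28.8 kcal/mol.

Last we take the geometry's own level, where the barrier in electronic energy above the separated molecules at B3LYP-D3(BJ)/def2-SVP in the gas phase for the fluoro member, 14.8 kcal/mol, is lower than that for the hydrogen member, 18.5 kcal/mol.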